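`COc1cccc([C:2](=[O:7])[CH:4]=[C:1]=[O:8])c1.[CH:10]#[CH:9]`

I look at the drawing. An aryl ring with a methoxy group sits on C2. C2 also carries the carbonyl oxygen O7. C4 joins C2 to the ketene carbon C1, and C1 carries O8. The partner is acetylene, C9 and C10, with no group on either carbon. The step reads `COc1cccc([C:2](=[O:7])[CH:4]=[C:1]=[O:8])c1.[CH:10]#[CH:9]>>COc1cccc(-[c:2]2[o:7][cH:10][cH:9][c:1](=[O:8])[cH:4]2)c1`. Two bonds form: O7-C10 and C1-C9.

The step drawn here, read from left to right, is a [4+2] cycloaddition of an alpha-oxoketene with an alkyne to a 4H-pyran-4-one.

The forecaster reasoned that the ketene carbon C1 would be strongly electrophilic. It expected that end to set the barrier. It reasoned that acetylene would be a poor partner, and it expected a barrier above that of a polar partner. The forecaster reasoned that two pi bonds would be traded for two sigma bonds. It expected the cumulated ketene framework to relax into an ordinary conjugated carbonyl, and it expected cyclic conjugation with the ring oxygen to add stabilization. The reaction should then run strongly downhill.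

I need a convention before any number: unless something else is named, an energy here is an electronic energy at ωB97M-V/def2-TZVP on geometries from B3LYP-D3(BJ)/def2-SVP in the gas phase, and a barrier is counted from the separated molecules. On that footing the saddle point stands at a 23.7 kcal/mol barrier in electronic energy above the separated molecules at ωB97M-V/def2-TZVP//B3LYP-D3(BJ)/def2-SVP in the gas phase. The blind forecast of 27.0 kcal/mol for the barrier in electronic energy above the separated molecules at ωB97M-V/def2-TZVP//B3LYP-D3(BJ)/def2-SVP in the gas phase lies 3.3 kcal/mol over the calculated value.

I stay with the same saddle point and change the kind of energy. Zero-point energy is my next stop, with a 24.8 kcal/mol barrier in electronic energy with zero-point energy above the separated molecules at ωB97M-V/def2-TZVP//B3LYP-D3(BJ)/def2-SVP in the gas phase.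

The next quantity is the heat taken up at constant pressure in passing from the reactants to the transition state. I have a 23.9 kcal/mol barrier in enthalpy above the separated molecules at ωB97M-V/def2-TZVP//B3LYP-D3(BJ)/def2-SVP in the gas phase.

Free energy is the next kind. The harmonic treatment stands at a 35.0 kcal/mol barrier in free energy (harmonic, 1 atm) above the separated molecules at ωB97M-V/def2-TZVP//B3LYP-D3(BJ)/def2-SVP in the gas phase. Low modes after Grimme bring a 35.3 kcal/mol barrier in free energy (low modes after Grimme, 1 atm) above the separated molecules at ωB97M-V/def2-TZVP//B3LYP-D3(BJ)/def2-SVP in the gas phase. Moving the standard state, I have a 33.1 kcal/mol barrier in free energy (harmonic, 1 M) above the separated molecules at ωB97M-V/def2-TZVP//B3LYP-D3(BJ)/def2-SVP in the gas phase and a 33.4 kcal/mol barrier in free energy (low modes after Grimme, 1 M) above the separated molecules at ωB97M-V/def2-TZVP//B3LYP-D3(BJ)/def2-SVP in the gas phase.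

Now the zero of the count. Counting from a second starting point, I read a 26.2 kcal/mol barrier in electronic energy above the complex of the two partners at ωB97M-V/def2-TZVP//B3LYP-D3(BJ)/def2-SVP in the gas phase. The same start gives a 31.0 kcal/mol barrier in free energy (harmonic, 1 atm) above the complex of the two partners at ωB97M-V/def2-TZVP//B3LYP-D3(BJ)/def2-SVP in the gas phase. Counted from the complex of the two partners the barrier in electronic energy at B3LYP-D3(BJ)/def2-SVP in the gas phase is 4.7 kcal/mol higher than counted from the separated molecules. Keep basis-set superposition in mind: with a double-zeta basis, partners that sit close use each other's basis functions, so the complex and the saddle point both come out a few kcal/mol too low relative to the separated molecules.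

That leaves the product, with its ring closed through O7-C10 and C1-C9. The path ends at a -53.7 kcal/mol reaction energy in electronic energy between the minima at the two ends of the path at ωB97M-V/def2-TZVP//B3LYP-D3(BJ)/def2-SVP in the gas phase. The geometry method gives a -58.8 kcal/mol reaction energy in electronic energy between the minima at the two ends of the path at B3LYP-D3(BJ)/def2-SVP in the gas phase. I also find a -56.5 kcal/mol reaction energy in electronic energy between the separate, relaxed molecules of the two sides at ωB97M-V/def2-TZVP//B3LYP-D3(BJ)/def2-SVP in the gas phase. The blind forecast of -56.0 kcal/mol for the reaction energy in electronic energy between the separate, relaxed molecules of the two sides at ωB97M-V/def2-TZVP//B3LYP-D3(BJ)/def2-SVP in the gas phase lies 0.5 kcal/mol over the calculated value and counts as a hit.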